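What can be read off the drawn structures alone? The methyl member is `C=[C:8](C)[CH:4](C)[C:9](C)=[O:1].[OH2:5]>>C=[C:8](C)[C:9](C)([OH:1])[CH:4](C)[OH:5]`, and the hydroxy member is `C=[C:8](C)[CH:4](C)[C:9](O)=[O:1].[OH2:5]>>C=[C:8](C)[C:9](O)([OH:1])[CH:4](C)[OH:5]`. In both, the reactant carries a carbonyl group at C9, whose oxygen is O1. C9 is bonded to C4, which bears a methyl group and the alkenyl carbon C8. The second reactant is water, with O5 and H5. Between reactant and product, C9-C8 forms and C4-C8 breaks. C4-O5 forms, O5-H5 breaks and O1-H5 forms. The six reacting atoms make up a ring at the saddle point. The one group that varies sits on C9 itself, an atom that takes on a new bond: a methyl group in one member, a hydroxy group in the other.

What would one make of that change without any number? The forecaster reasoned that a hydroxy group on C9 would feed its lone pair into the carbonyl group. It reasoned that C9 would then be a poorer acceptor for the migrating carbon, and that this stabilisation would have to be given up as the carbonyl double bond is lost. The forecaster thought that a carbon with two hydroxy groups would be an uncomfortable product, and that the transition state would carry part of that penalty. A methyl group was expected to do little of this. The methyl member should then react over the lower barrier.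

Before any energy, what do the numbers refer to? As a convention, barriers are counted from the separate reactants, each as the data set optimised it on its own; unless something else is named they are given in electronic energy, in the gas phase, at B3LYP-D3/TZVP. The energies are the RGD1 data set's own, at B3LYP-D3/TZVP; the set assigned each saddle point to its reaction with a trained classifier and reports no path followed from any of them at a DFT level; bond orders and charges are ours, at B3LYP-D3(BJ)/def2-SVP on the data set's geometries. On the two barriers: the blind forecast that the methyl member would have the lower barrier holds: the barrier in electronic energy at B3LYP-D3/TZVP in the gas phase (above the separate reactants, each as the data set optimised it on its own) for the methyl member, 62.4 kcal/mol, is lower than that for the hydroxy member, 67.3 kcal/mol. The calculation gives the difference directly: the barrier in electronic energy at B3LYP-D3/TZVP in the gas phase (above the separate reactants, each as the data set optimised it on its own) of the hydroxy member lies 4.9 kcal/mol above that of the methyl member. On the size of that gap: the blind forecast of 3.0 kcal/mol for the gap by which the methyl member would lie below the other, both barriers taken in electronic energy at B3LYP-D3/TZVP in the gas phase (above the separate reactants, each as the data set optimised it on its own), came out 1.9 kcal/mol too small, which counts as a hit.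

What has to be known about the two saddle points? One definition is needed: bond orders are Wiberg bond orders in the IAO basis and charges are IAO charges, at B3LYP-D3(BJ)/def2-SVP on the data set's geometries. The varied group stands on C9. The bond to ask about is C9-C8, set against the water's bond to C4. In the calculation, at the transition state of the methyl member, C4-O5 is less advanced than C9-C8, and at the transition state of the hydroxy member, C4-O5 is less advanced than C9-C8. Next comes the bond that the migrating carbon gives up, set against the hydrogen's new bond: at the transition state of the methyl member, C4-C8 is further along than O1-H5, and at the transition state of the hydroxy member, C4-C8 is further along than O1-H5. As to position, the transition state is central in both members.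

What charge sits on the substituted carbon? The calculation finds that the charge on C9 at the transition state of the methyl member, 0.27 e, is more negative than that at the transition state of the hydroxy member, 0.42 e. For the remaining quantities, the two members are about the same in the mean share of their change in bond order that the several forming and breaking bonds have made, the charge on C8, the charge on C4, the charge on H5, the charge on O1 and the synchronicity, all at the transition state. And what does the product side cost? Here the reaction energy in electronic energy at B3LYP-D3/TZVP in the gas phase (between the molecules of the two sides, each as the data set optimised it on its own) for the methyl member, 2.5 kcal/mol, is lower than that for the hydroxy member, 11.1 kcal/mol.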